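`N#Cc1ccc(C[C:4](c2nn3c(c2Cl)CCCC3)=[O:6])nc1.[RuH2:1]<-1<-2(<-[C-]#[O+])<-[P](CC[NH:5]1CC[P]2(C(C)C)C(C)C)(C(C)C)C(C)C`

Your organic partner is a ketone, its carbonyl carbon C4 carrying a chlorinated fused ring system and a methylene that leads to a cyano-substituted aromatic ring, and no drawn bond ties it to the ruthenium complex beside it. Look at the step: `N#Cc1ccc(C[C:4](c2nn3c(c2Cl)CCCC3)=[O:6])nc1.[RuH2:1]<-1<-2(<-[C-]#[O+])<-[P](CC[NH:5]1CC[P]2(C(C)C)C(C)C)(C(C)C)C(C)C>>N#Cc1ccc(C[C@@H:4](c2nn3c(c2Cl)CCCC3)[O-:6])nc1.[RuH+:1]<-1<-2(<-[C-]#[O+])<-[P](CC[NH:5]2CC[P]1(C(C)C)C(C)C)(C(C)C)C(C)C`

Both energies and geometries were taken from OrbMol v2 (a neural network potential). The two drawn molecules lie together as one complex at the start, and arrows in the drawing mark ligands that give both electrons of the bond. What moves? The step is the shift of a hydride from a pincer complex of ruthenium to a carbonyl group, as far as the ion pair. By the drawing, C4-H1 forms, and Ru1-H1 breaks. This is a single step of the cycle, from a complex treated as formed. What sits on the metal? At the start Ru1 holds carbon monoxide and an amine pincer with two diisopropylphosphino arms, and H1 is one of its hydrides.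

The forecaster was given the structures, the type of step, the method and a remark on the start, and no number. The forecaster reasoned that the hydrides opposite each other on the metal weakened each other's bonds, which made H1 strongly hydridic and easy to release. It judged that the carbon monoxide drew some density back from the metal, while the phosphine arms and the amine kept the metal electron-rich. It expected H5 on N5 to hold O6 by a hydrogen bond before and during the transfer, placing C4 near H1 and stabilising the charge building on O6. It reasoned that C4, though moderately hindered, was activated by the electron-poor chlorinated ring and the cyano-bearing group, both of which helped stabilise the alkoxide. The forecaster therefore expected a low barrier, with little reorganisation beyond C4 pyramidalising. It judged charge separation in the gas phase costly and noted the open site left on the metal, yet it reasoned that the tight ion pair, a possible lean of the alkoxide toward the metal and the electron-withdrawing groups softened that cost, leaving the end modestly uphill. It placed the saddle point near the middle or slightly late, with C4-H1 still well above a finished bond and Ru1-H1 somewhat stretched.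

Now turn to the calculation. OrbMol v2 approximates ωB97M-V/def2-TZVPD, and a small network taught at this level on like steps corrected its electronic energies. Zero-point energy is not part of the electronic energies, while a hydrogen moves in this step. Barriers count from the starting form, as gas-phase electronic energy. How tall is the climb? This step has a barrier of 8.4 kcal/mol. Only one starting conformer and arrangement of the partners was followed. The forecast of 9.0 kcal/mol for the barrier turned out 0.6 kcal/mol too high. Counted from the start, the final form is 3.3 kcal/mol higher, and on end minus start the forecaster said 4.0 kcal/mol, which is 0.7 kcal/mol too high. The end form faces a barrier that comes to 5.1 kcal/mol for the way back.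

How far has the hydride travelled? At the transition state C4-H1 is 1.62 Å, and Ru1-H1 comes to 1.78 Å at the saddle. The guess of 1.50 Å for C4-H1 in the transition structure lay 0.12 Å too short, and on Ru1-H1 in the transition state the forecaster said 1.88 Å, which is 0.10 Å too long. The angle Ru1-H1-C4 is 144° at the transition state, and at the saddle point O6-C4 is 1.25 Å. What holds O6 in place? O6···H5 is 2.00 Å at the saddle point, and N5-H5 is 1.03 Å in the transition state. The angle N5-H5-O6 is 145° at the saddle. Ru1-N5 reads 2.18 Å at the transition state. H5 stays on N5, and at the end it holds O6 in an ion pair, and its own move was not followed. At the end H1 still bridges to Ru1, although the drawing gives no bond. No bond lengths are given for the start and the end, as too few were checked.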